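`C=C[C:9]#[N+:8][O-:4].C/[CH:3]=[N:2]/C`

Which bonds have to be made and which broken between C9, N2, O4 and C3? You can read them off the reaction as drawn: `C=C[C:9]#[N+:8][O-:4].C/[CH:3]=[N:2]/C>>C=C[C:9]1=[N:8][O:4][C@H:3](C)[N:2]1C`. The step drawn here, read from left to right, is a 1,3-dipolar cycloaddition of a nitrile oxide to an imine. What are the two molecules? The nitrile oxide `C=C[C:9]#[N+:8][O-:4]` has C9 triple-bonded to N8, with a vinyl group on C9, a positive formal charge on N8 and a negative one on O4. The imine `C/[CH:3]=[N:2]/C` has C3 double-bonded to N2, and each of these two atoms bears a methyl group. What do you make? C9-N2 forms and O4-C3 forms, and these new bonds close a five-membered ring of C9, N8, O4, C3 and N2. And what breaks? No bond breaks outright: C9-N8 drops to a double bond, and N2-C3 drops to a single bond. In the product, C3 is a stereocentre with one hydrogen, and the drawing shows no formal charges. The level is B3LYP-D3(BJ)/def2-SVP throughout, and the kind of energy is electronic; barriers are heights above the separated molecules; the geometries are those optimised in the gas phase, and a solvent model enters by single-point energies on them. For this step the calculation gives a barrier of 4.8 kcal/mol in the gas phase and of 5.9 kcal/mol in a conductor-like polarizable continuum model of toluene, a shift of +1.1 kcal/mol with the change of medium. Looking at all 73 counted steps of this class, the shifts centre on a median of +1.1 kcal/mol, with eight of ten inside +0.4 kcal/mol to +1.7 kcal/mol; this step belongs to those counted and lies within that span. For a further step that belongs to this class, the class's rule gives that step's barrier in the conductor-like model of toluene as the one in the gas phase plus 1.1 kcal/mol, in most cases within 0.7 kcal/mol, the span's greatest distance from the median; that margin is on the change of medium alone; with 0.7 kcal/mol of margin on 1.1 kcal/mol, eight cases of ten share the sign of the shift, while its size runs from +0.4 kcal/mol to +1.7 kcal/mol. For the step at hand, 4.8 kcal/mol plus 1.1 kcal/mol gives 5.9 kcal/mol, the very value computed in the conductor-like model of toluene, to the tenth; the barrier in the gas phase, left as it is, lies 1.1 kcal/mol from the value computed in the conductor-like model of toluene.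

How often such an estimate holds was counted on some computed cases of the class; for further cases it may hold less often.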